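Let us put the step on the board and read it slowly: `CO[C:6]1=[C:8](c2cccnc2)[C@H:4]2CC[C@@H:5]1[C:3]2=[O:1]>>CO[C:6]1=[CH:5]CC[CH:4]=[C:8]1c1cccnc1.[C-:3]#[O+:1]`. On the left, C3 carries the carbonyl oxygen O1 and stands as a bridge between C4 and C5. C4 is bonded to C8, and C8 carries the pyridyl group. C5 is bonded to C6, and C6 carries the methoxy group. C6 and C8 share the drawn double bond, and a two-carbon bridge of methylene groups joins C4 to C5 on the far side.

Now we compare the two sides. C3 and O1 end up as a separate molecule of carbon monoxide, and the pyridyl and methoxy groups stay where they are. Two bonds break, C4-C3 and C5-C3. C8-C6 drops to a single bond, C4-C8 and C6-C5 each rise to a double bond, and C3-O1 rises to a triple bond. The step drawn here, read from left to right, is a cheletropic loss of carbon monoxide from a cyclic ketone to a diene.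

The saddle point and the minima on both sides are optimised at B3LYP-D3(BJ)/def2-SVP, and every other level is a single point on those geometries. So we have three open questions. How high is the barrier on these structures? What does each of the other levels give? How far does each of them stand from the value at the geometry's own level?

What follows is electronic energy at B3LYP-D3(BJ)/def2-SVP in the gas phase, with each barrier counted from the reactant at its lowest located minimum, wherever nothing else is named. On the optimised structures, the calculation gives a 36.6 kcal/mol barrier above the reactant at its lowest located minimum, in electronic energy at B3LYP-D3(BJ)/def2-SVP in the gas phase. We go through the rest in pairs, beginning with the two that share one functional and differ in basis set. The first of these brings a 37.7 kcal/mol barrier above the reactant at its lowest located minimum, in electronic energy at M06-2X/6-31G(d)//B3LYP-D3(BJ)/def2-SVP in the gas phase. Its partner brings a 36.4 kcal/mol barrier above the reactant at its lowest located minimum, in electronic energy at M06-2X/def2-TZVP//B3LYP-D3(BJ)/def2-SVP in the gas phase. The remaining two levels share the basis set of the geometry's own level. Here we write down a 43.3 kcal/mol barrier above the reactant at its lowest located minimum, in electronic energy at PBE0-D3(BJ)/def2-SVP//B3LYP-D3(BJ)/def2-SVP in the gas phase. Beside it goes a 44.2 kcal/mol barrier above the reactant at its lowest located minimum, in electronic energy at ωB97X-D/def2-SVP//B3LYP-D3(BJ)/def2-SVP in the gas phase.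

What about the two ends of the step, with carbon monoxide gone from the diene? We start from a reaction energy of 12.1 kcal/mol between the separate, relaxed molecules of the two sides, in electronic energy at B3LYP-D3(BJ)/def2-SVP in the gas phase. Next on the board stands a reaction energy of 9.7 kcal/mol between the separate, relaxed molecules of the two sides, in electronic energy at M06-2X/6-31G(d)//B3LYP-D3(BJ)/def2-SVP in the gas phase. Then comes a reaction energy of 5.0 kcal/mol between the separate, relaxed molecules of the two sides, in electronic energy at M06-2X/def2-TZVP//B3LYP-D3(BJ)/def2-SVP in the gas phase. The third entry is a reaction energy of 22.8 kcal/mol between the separate, relaxed molecules of the two sides, in electronic energy at PBE0-D3(BJ)/def2-SVP//B3LYP-D3(BJ)/def2-SVP in the gas phase. The column closes with a reaction energy of 15.5 kcal/mol between the separate, relaxed molecules of the two sides, in electronic energy at ωB97X-D/def2-SVP//B3LYP-D3(BJ)/def2-SVP in the gas phase.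

Back to the barrier, and to the third question, taking the levels in the same sequence. For the first pair, in electronic energy in the gas phase, the change from B3LYP-D3(BJ)/def2-SVP to M06-2X/6-31G(d)//B3LYP-D3(BJ)/def2-SVP raises the barrier, counted from the reactant at its lowest located minimum, by 1.1 kcal/mol. Staying with that pair, in electronic energy in the gas phase, the change from B3LYP-D3(BJ)/def2-SVP to M06-2X/def2-TZVP//B3LYP-D3(BJ)/def2-SVP moves the barrier, counted from the reactant at its lowest located minimum, by 0.2 kcal/mol: the two values count as about the same. We turn to the remaining two levels. Here in electronic energy in the gas phase, the change from B3LYP-D3(BJ)/def2-SVP to PBE0-D3(BJ)/def2-SVP//B3LYP-D3(BJ)/def2-SVP raises the barrier, counted from the reactant at its lowest located minimum, by 6.7 kcal/mol. For the final entry on the board, in electronic energy in the gas phase, the change from B3LYP-D3(BJ)/def2-SVP to ωB97X-D/def2-SVP//B3LYP-D3(BJ)/def2-SVP raises the barrier, counted from the reactant at its lowest located minimum, by 7.6 kcal/mol.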